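`C[C:8](=[N:6]/O)/[C:4](N)=[CH:5]/C`

Four atoms carry every change in this step: C5, C4, C8 and N6, and at the saddle point these reacting atoms form a ring of four. The starting molecule is `C[C:8](=[N:6]/O)/[C:4](N)=[CH:5]/C`, an open chain. C5 is the alkene carbon that bears a methyl group and a hydrogen. C4 is its partner in the double bond and bears the amino group. C8 carries a methyl group and is doubly bonded to N6, the nitrogen that holds the hydroxyl group.

What has to happen for the chain to close? The ends of the chain of four are C5 and N6, and C5-N6 forms. In the same step C4-C5 drops to a single bond, C8-C4 rises to a double bond, and C8-N6 drops to a single bond. The product is `C[C:8]1=[C:4](N)[C@H:5](C)[N:6]1O`, in which C5 has become a stereocentre attached to N6.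

Where do the structures come from? The saddle point and the minima on both sides of it were optimised at B3LYP-D3(BJ)/def2-SVP in the gas phase. Every other level taken up below is a single point on those same structures.

How are the energies counted? Throughout, energies are given in electronic energy at B3LYP-D3(BJ)/def2-SVP in the gas phase, unless something else is named, and a barrier is counted from the minimum at the reactant end of the path.

How high is the climb at the geometry's own level? The calculation gives a barrier of 57.4 kcal/mol in electronic energy above the minimum at the reactant end of the path at B3LYP-D3(BJ)/def2-SVP in the gas phase.

What does the same method give once its dispersion term is left out? For the ring closure one finds a barrier of 57.7 kcal/mol in electronic energy above the minimum at the reactant end of the path at B3LYP/def2-SVP//B3LYP-D3(BJ)/def2-SVP in the gas phase.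

What do the two levels with the other basis set give? The saddle point stands at a barrier of 61.9 kcal/mol in electronic energy above the minimum at the reactant end of the path at M06-2X/def2-TZVP//B3LYP-D3(BJ)/def2-SVP in the gas phase. Next in the list of levels comes a barrier of 59.7 kcal/mol in electronic energy above the minimum at the reactant end of the path at ωB97M-V/def2-TZVP//B3LYP-D3(BJ)/def2-SVP in the gas phase.

Where does the product lie against the open chain? At the geometry's own level the closure has a reaction energy in electronic energy between the minima at the two ends of the path at B3LYP-D3(BJ)/def2-SVP in the gas phase that comes to 19.7 kcal/mol. Leaving the dispersion term out yields a reaction energy in electronic energy between the minima at the two ends of the path at B3LYP/def2-SVP//B3LYP-D3(BJ)/def2-SVP in the gas phase that comes to 19.2 kcal/mol. The two remaining levels each have their own value: computed for the same pair of minima is a reaction energy in electronic energy between the minima at the two ends of the path at M06-2X/def2-TZVP//B3LYP-D3(BJ)/def2-SVP in the gas phase that comes to 17.8 kcal/mol. The fourth value is a reaction energy in electronic energy between the minima at the two ends of the path at ωB97M-V/def2-TZVP//B3LYP-D3(BJ)/def2-SVP in the gas phase that comes to 16.8 kcal/mol.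

How far does each barrier stand from that of the geometry's own level? As for the dispersion term, at B3LYP-D3(BJ)/def2-SVP, in electronic energy, the D3(BJ) dispersion term moves the barrier, counted from the minimum at the reactant end of the path, by 0.3 kcal/mol, which counts as about the same. For the third level, set against B3LYP-D3(BJ)/def2-SVP, M06-2X/def2-TZVP//B3LYP-D3(BJ)/def2-SVP raises the barrier, counted from the minimum at the reactant end of the path, by 4.4 kcal/mol, both in electronic energy in the gas phase. For the fourth, set against B3LYP-D3(BJ)/def2-SVP, ωB97M-V/def2-TZVP//B3LYP-D3(BJ)/def2-SVP raises the barrier, counted from the minimum at the reactant end of the path, by 2.2 kcal/mol, both in electronic energy in the gas phase.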